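Which groups sit on the reacting atoms? The two partners are drawn as `COC(=O)[C:4](C#N)=[N+:5]=[N-:6].CO[C:2]#[C:7]C>>COC(=O)[C@:4]1(C#N)[N:5]=[N:6][C:7](C)=[C:2]1OC`. In the diazo compound, C4 carries a methyl ester group and a cyano group, and it is double-bonded to N5, which is double-bonded to the terminal N6; N5 bears the formal plus charge and N6 the formal minus charge. In the alkyne, C2 carries a methoxy group and C7 a methyl group, and a triple bond joins the two carbons.

Which atoms become joined? In the product C4 is bonded to C2, and N6 is bonded to C7. So the carbon with the ester and cyano groups meets the carbon with the methoxy group, and the terminal nitrogen meets the carbon with the methyl group. C4-C2 and N6-C7 are the two bonds that form, and a five-membered ring closes through C4, N5, N6, C7 and C2.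

What becomes of the bonds already there? C4-N5 drops to a single bond. C2-C7 drops to a double bond, and that double bond lies inside the ring. N5 and N6 have a double bond between them as drawn in the product, both nitrogens stay in the molecule, and the product bears no formal charges.

What does the product carry at C4? That carbon holds four different partners: the ester group, the cyano group, N5 and C2, and the product is drawn with one configuration at this centre. The methoxy group stays on C2 and the methyl group on C7.

What shape does the step pass through? At the transition state the reacting atoms form a ring of five atoms, and the ester carbonyl group is s-cis to the reacting C4-N5 double bond.

No structure was relaxed in a solvent: each number there rests on single points at the gas-phase geometries and is set against the gas phase; energies are electronic, at B3LYP-D3(BJ)/def2-SVP, the barrier counted from the complex of the two partners; 0.5 kcal/mol or less counts as about the same.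

The calculation gives this step a barrier of 25.8 kcal/mol in the gas phase.

With the conductor-like model, acetonitrile raises the barrier by 0.2 kcal/mol; toluene raises it by 0.1 kcal/mol: both count as about the same as in the gas phase.

With SMD, acetonitrile raises the barrier by 0.2 kcal/mol; toluene leaves it unchanged to the tenth of a kcal/mol: both count as about the same as in the gas phase.

For each solvent the two continuum models, the conductor-like one and SMD, give barriers within 0.5 kcal/mol of each other.

Charges are IAO charges.

The labelled atoms are the diazo carbon C4, its nitrogens N5 and N6, and the alkyne carbons C2 and C7, and at them C4-C2 and N6-C7 form, C4-N5 drops to a single bond and C2-C7 drops to a double bond.

At the transition state the labelled atoms bear 0.20 e less charge, signs aside, than at the reactant end of the path.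

Of every 100 steps computed alike whose labelled atoms bear over 0.10 e less charge, signs aside, at the transition state, acetonitrile in the conductor-like model lowers the barrier in 31, leaves it about the same in 36 and raises it in 33: this step is one of the 36 with about the same barrier; in SMD acetonitrile leaves this step's barrier about the same.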